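`COC(=O)[C:2](S(C)(=O)=O)=[N+:1]=[N-:5].c1coc([C:9]#[CH:4])c1>>COC(=O)[C@@:2]1(S(C)(=O)=O)[N:1]=[N:5][CH:4]=[C:9]1c1ccco1`

`COC(=O)[C:2](S(C)(=O)=O)=[N+:1]=[N-:5].N#CC[C:9]#[CH:4]>>COC(=O)[C@@:2]1(S(C)(=O)=O)[N:1]=[N:5][CH:4]=[C:9]1CC#N`

The two reactions drawn here belong to one class: read from left to right, each is a 1,3-dipolar cycloaddition of a diazo compound to an alkyne.

The single change between the two reactions is the group on C9 of the alkyne. In the 2-furyl member that group is a furan ring, bonded through the ring carbon next to its oxygen; in the cyanomethyl member it is a methylene carrying a cyano group. The rest of the alkyne is the same in both: a terminal triple bond between C9 and C4, with a hydrogen on C4.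

The diazo compound is also the same in both members. Its C2 carries a methyl ester group and a methylsulfonyl group and is double-bonded to N1. N1 bears a formal plus charge and is double-bonded to N5, which bears a formal minus charge.

Two bonds form in each member: C2-C9 and N5-C4. Nothing breaks in the drawing. C2-N1 drops to a single bond, and C9-C4 drops to a double bond. The changed group therefore sits directly on a reacting atom, C9, which gains a bond to C2.

Each product is a ring of five atoms, running C2, N1, N5, C4, C9 and back to C2, with double bonds between N1 and N5 and between C4 and C9. C2 is now a ring carbon holding the ester and methylsulfonyl groups, and it is drawn with a defined configuration.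

The numbers compared are electronic energies in the gas phase; the energies at both levels rest on the geometries optimised at B3LYP-D3(BJ)/def2-SVP; gaps of 1.0 kcal/mol or less are left uncalled; the zero of both barriers is the separated molecules.

At B3LYP-D3(BJ)/def2-SVP, the 2-furyl member has a barrier of 13.2 kcal/mol and the cyanomethyl member one of 9.6 kcal/mol, a gap of 3.6 kcal/mol with the cyanomethyl member as the lower.

For the 2-furyl member the barrier at ωB97M-V/def2-TZVP is 20.9 kcal/mol, for the cyanomethyl member it is 17.8 kcal/mol: the two lie 3.1 kcal/mol apart, and the cyanomethyl member has the lower barrier.

With the change of level the 2-furyl member's barrier moves by +7.7 kcal/mol and the cyanomethyl member's by +8.2 kcal/mol: the gap (the cyanomethyl member's barrier less the 2-furyl member's) goes from -3.6 kcal/mol to -3.1 kcal/mol and so moves by 0.5 kcal/mol.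

Among 407 counted pairs that 380 reactions of the class form, a barrier's move has a median size of 3.6 kcal/mol, a gap's move one of 0.4 kcal/mol, and eight of ten gaps move by no more than 1.1 kcal/mol; of the 282 pairs whose gap is called at B3LYP-D3(BJ)/def2-SVP, the order at ωB97M-V/def2-TZVP is the same in 258, the reverse in 5 and too close to call in 19; the count takes in this pair too.

When a further pair of the class is taken up, what the gap is at B3LYP-D3(BJ)/def2-SVP serves as the estimate at ωB97M-V/def2-TZVP, and eight of ten stay within 1.1 kcal/mol of that; against a gap's 0.4 kcal/mol, a barrier's own median move is 3.6 kcal/mol: twice as much or more; how true either level is lies outside these numbers.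

With 0.5 kcal/mol, the move of this pair's gap lies within the allowance of 1.1 kcal/mol; the cyanomethyl member has the lower barrier at B3LYP-D3(BJ)/def2-SVP and at ωB97M-V/def2-TZVP alike: the order holds.

How often such an estimate holds was counted on some computed cases of the class; for further cases it may hold less often.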